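`C/[N+:3]([O-:4])=[CH:1]/c1ccc(F)cc1.C/[CH:9]=[CH:6]/C=O`

Look with me at the ring of five atoms in which everything happens: C1, N3 and O4 from one molecule, C6 and C9 from the other. The first partner is `C/[N+:3]([O-:4])=[CH:1]/c1ccc(F)cc1`. In it C1 carries the fluorophenyl group and is drawn with a double bond to N3, N3 carries a methyl group and a formal positive charge, and O4 carries the formal negative charge. The second partner is `C/[CH:9]=[CH:6]/C=O`. Here C9 bears the methyl group, C6 bears the aldehyde group, and the two carbons are drawn with a double bond.

What does the product need? Read it off `C[N:3]1[O:4][C@H:6](C=O)[C@@H:9](C)[C@H:1]1c1ccc(F)cc1`. Two new bonds are drawn there: C1-C9 forms and O4-C6 forms. That closes a saturated ring with one nitrogen and one oxygen next to each other. Inside the ring, C1-N3 drops to a single bond, and C9-C6 drops to a single bond. The arrangement at the transition state is endo, with the aldehyde partner s-cis.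

So you have two new bonds of different kinds, one between two carbons and one between oxygen and carbon. Which questions are open? Do the two bonds change side by side or one after the other? Where on the path does the transition state lie? How high is the climb?

Two conventions, and then we walk. For the bonds, bond orders are Wiberg bond orders in the IAO basis. For the energies, what follows is electronic energy at B3LYP-D3(BJ)/def2-SVP in the gas phase wherever nothing else is named, with each barrier counted from the complex of the two partners.

Start on the reactant side and keep your eye on the two gaps that must close, one at each end of the three-atom unit. How long are they, and how much bonding is in them? In the computed path, 24% into the stretch of the path in which the bonds change, the electronic energy at B3LYP-D3(BJ)/def2-SVP in the gas phase stands at 14.0 kcal/mol above the complex of the two partners; C1-C9 is 2.38 Å long (bond order 0.17), O4-C6 is 2.39 Å long (0.11).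

Now move on toward the top of the profile. Watch the same two distances and their bond orders, and ask yourself whether the two ends of the ring still look alike. At the next stop, 50% into that stretch the energy stands at 20.3 kcal/mol; C1-C9 is 1.97 Å long (bond order 0.54), O4-C6 is 2.18 Å long (0.31).

Where is the saddle point itself? According to the calculation, the transition state lies at 49% of the stretch of the path in which the bonds change.

How high is that top, then? The path's own level puts it at a 20.2 kcal/mol barrier in electronic energy above the complex of the two partners at B3LYP-D3(BJ)/def2-SVP in the gas phase. A second level, applied to the same geometries, yields a 23.2 kcal/mol barrier in electronic energy above the complex of the two partners at ωB97M-V/def2-TZVP//B3LYP-D3(BJ)/def2-SVP in the gas phase.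

That leaves the question of sequence, the one you asked when you saw two unlike bonds in one ring. The bond orders followed from one end of the path to the other settle it: along the path C1-C9 changes before O4-C6.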